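What does this ketene do to the cyclopropene, bond by bond?

Start with the drawing, `C[CH:8]=[C:6]=O.C[C:4]1=[CH:7]C1>>C[C@H:8]1[C:6](=O)[C@H:7]2C[C@@:4]12C`. On the left, C8 of the ketene `C[CH:8]=[C:6]=O` carries a methyl group and a hydrogen, and its neighbour C6 carries the oxygen. In the cyclopropene `C[C:4]1=[CH:7]C1`, C4 carries a methyl group, C7 carries a hydrogen, and a methylene group links the two.

As drawn, from left to right, this step is a [2+2] cycloaddition of a ketene with an alkene to a cyclobutanone.

The new bonds are C8-C4 and C6-C7. No bond is gone outright on the product side: C8-C6 drops to a single bond, and C7-C4 likewise. The product `C[C@H:8]1[C:6](=O)[C@H:7]2C[C@:4]21C` is a bicyclic ketone, in which a four-membered ring shares one edge with a three-membered ring. That shared edge is C7-C4, and the methylene group bridges it. C4 now has four carbon neighbours and no hydrogen, and C6 is the ketone carbon between C8 and C7. The drawing specifies a configuration at C8, C7 and C4.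

Reaction energies are differences between the separate, relaxed molecules of the two sides; only the level of the energy changes: the geometries are those of B3LYP-D3(BJ)/def2-SVP; the comparison is of electronic energies in the gas phase. This step's reaction energy is -46.3 kcal/mol at B3LYP/def2-SVP and -52.5 kcal/mol at B3LYP-D3(BJ)/def2-SVP: a shift of -6.2 kcal/mol. In this class, with 85 steps counted, shifts run from -7.5 kcal/mol to -5.0 kcal/mol in eight cases of ten, with a median of -6.2 kcal/mol; this step, one of those counted, lies inside that span. For a further step in this class, the reaction energy at B3LYP-D3(BJ)/def2-SVP is estimated as the one at B3LYP/def2-SVP less 6.2 kcal/mol, give or take 1.3 kcal/mol, as far as that span reaches from the median; that margin is on the change of level alone. On this step -46.3 kcal/mol less 6.2 kcal/mol gives -52.5 kcal/mol, which is the value computed at B3LYP-D3(BJ)/def2-SVP to the tenth.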